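`CC(C)(C)[N+:5]([B-:4](Cl)(Cl)[CH2:1][CH:3]=[CH2:2])=[CH2:8]>>CC(C)(C)[N:5]([B:4](Cl)Cl)[CH2:8][CH2:2][CH:3]=[CH2:1]`

`COC(=O)C[N+:5]([B-:4](Cl)(Cl)[CH2:1][CH:3]=[CH2:2])=[CH2:8]>>COC(=O)C[N:5]([B:4](Cl)Cl)[CH2:8][CH2:2][CH:3]=[CH2:1]`

Each of the two reactions drawn here, read from left to right, is a transfer of the allyl group from boron to the imine carbon within the adduct of an allylborane with an imine, over a ring of six, giving an aminoborane.

A single group on N5 separates the two reactants: the tert-butyl member, drawn first, carries a tert-butyl group there, and the (methoxycarbonyl)methyl member, drawn second, carries a methylene joined to the carbonyl carbon of a methyl ester. The rest of the drawing is common to both. Each reactant has a formal positive charge on N5 and a formal negative charge on B4. B4 bears two chlorine atoms and an allyl group attached through C1, with C3 joining C1 to the terminal methylene carbon C2. N5 is bonded to B4 and, by a double bond, to the methylene carbon C8. In each reaction, C2-C8 forms and C1-B4 breaks. C2-C3 drops to a single bond, C3-C1 rises to a double bond, and N5-C8 drops to a single bond. The varied group therefore sits on N5, an atom one bond from C8 and one bond from B4. Each product is a neutral aminoborane: N5 carries the varied group, a dichloroboryl group through B4, and an alkenyl chain running through C8, C2, C3 and C1.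

No lower barrier is named where the two lie within 1.0 kcal/mol; both members' barriers are counted from the reactant at its lowest located minimum; each structure is optimised at B3LYP-D3(BJ)/def2-SVP, and the harmonic frequencies are computed on it at the same level; the numbers compared are barriers at B3LYP-D3(BJ)/def2-SVP in the gas phase; a free energy here means 298.15 K and an ideal gas at 1 atm for every molecule. Each member's transition state is a boat; the chair paths are not compared here. In electronic energy one finds a barrier of 16.1 kcal/mol for the tert-butyl member and of 12.6 kcal/mol for the (methoxycarbonyl)methyl member; between the two lies a gap of 3.5 kcal/mol, the (methoxycarbonyl)methyl member being the lower. The tert-butyl member's barrier stands at 17.4 kcal/mol and the (methoxycarbonyl)methyl member's at 14.1 kcal/mol in free energy: the two lie 3.3 kcal/mol apart, and the (methoxycarbonyl)methyl member has the lower barrier. With the change of the kind of energy the tert-butyl member's barrier moves by +1.3 kcal/mol and the (methoxycarbonyl)methyl member's by +1.5 kcal/mol; the gap, the (methoxycarbonyl)methyl member's barrier less the tert-butyl member's, goes from -3.5 kcal/mol to -3.3 kcal/mol: a move of 0.2 kcal/mol. Among 182 counted pairs that 134 reactions of the class form, barriers move by 1.6 kcal/mol in the median, gaps by 0.3 kcal/mol, each taken without its sign; in eight of ten pairs the gap moves by 0.6 kcal/mol at most; of the 117 pairs whose gap is called in electronic energy, the order in free energy is the same in 106, the reverse in none and too close to call in 11; this pair is among those counted. Where a further pair of the class comes in, the gap in electronic energy carries over to free energy as it is, within 0.6 kcal/mol in eight cases of ten; against a gap's 0.3 kcal/mol, a barrier's own median move is 1.6 kcal/mol: twice as much or more; how true the harmonic treatment is lies outside these numbers. Worked on this pair: a move of 0.2 kcal/mol, within the allowance of 0.6 kcal/mol; the order of the two holds, with the (methoxycarbonyl)methyl member the lower in electronic energy as in free energy.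

How often such an estimate holds was counted on some computed cases of the class; for further cases it may hold less often.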